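Which bonds have to be made and broken in `C/[N:9]=[N+:1](\C)[N-:7]C.C[CH:4]=[CH2:6]>>C[N:9]1[N:1](C)[N:7](C)[C@H:4](C)[CH2:6]1`? Look at the labels and you have it: N9-C6 forms and N7-C4 forms, two new bonds, each joining a nitrogen to a carbon. Does any bond break outright? No: N9-N1 drops to a single bond and C6-C4 drops to a single bond, and every atom of both molecules stands in the product.

Now take the left-hand molecule, the chain of three nitrogens. N9 carries a methyl group and a double bond to N1. N1 carries a methyl group and the formal plus charge. N7, at the other end of the chain, carries a methyl group and the formal minus charge, and has two bonds as drawn. The right-hand molecule is propene: C6 is its methylene end, and C4 is the carbon that bears the methyl group.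

How do the two meet? End to end: the terminal nitrogens N9 and N7 take the two alkene carbons, N9 on C6 and N7 on C4. You can count what that does to each atom. N7 goes from two bonds to three, and its minus charge is gone. N1 goes from four bonds to three, and its plus charge is gone. N9 has three bonds on both sides: N9-N1 drops to a single bond and N9-C6 forms.

What do you get? The five atoms N9, N1, N7, C4 and C6 make up a five-membered ring of three nitrogens and two carbons, neutral as drawn, with a methyl group on each nitrogen and one on C4. C4 is a stereocentre in the product. The transition state of this step is exo, its reacting atoms forming a ring of five atoms. How high does it stand?

Energies are electronic, at B3LYP-D3(BJ)/def2-SVP; the barrier is counted from the complex of the two partners; each number in a solvent rests on single points at the gas-phase geometries and is set against the gas phase; 0.5 kcal/mol or less counts as about the same. The calculation finds a barrier of 22.8 kcal/mol in the gas phase. In the conductor-like model acetonitrile raises the barrier by 1.3 kcal/mol and toluene raises it by 0.8 kcal/mol. In SMD acetonitrile raises the barrier by 0.8 kcal/mol and toluene raises it by 0.1 kcal/mol: the second counts as about the same as in the gas phase. For toluene SMD leaves the barrier 0.7 kcal/mol below the conductor-like model's, the larger of the two gaps between the models. The charges are IAO charges. The labelled atoms are the three chain nitrogens N9, N1 and N7 and the two alkene carbons C4 and C6; at them N9-C6 and N7-C4 form, N9-N1 and C6-C4 drop to single bonds, and N1-N7 is drawn as a single bond on both sides. At the transition state the labelled atoms bear 0.29 e less charge, signs aside, than at the reactant end of the path. Of every 100 steps computed alike whose labelled atoms bear over 0.10 e less charge, signs aside, at the transition state, acetonitrile in the conductor-like model lowers the barrier in 30, leaves it about the same in 35 and raises it in 35: this step is one of the 35 with the higher barrier; in SMD acetonitrile raises this step's barrier.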